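For the step `C[N-:8][N+:2]#[C:6]C(F)(F)F.CN(C)C(=O)[C:4]#[CH:1]>>CN(C)C(=O)[c:4]1[c:6](C(F)(F)F)[n:2][n:8](C)[cH:1]1`, which bonds change, and how far along its path does the saddle point lie?

Begin with the bonds that have to be made: C6-C4 forms, and N8-C1 forms. No bond breaks outright. C6-N2 and C4-C1, each drawn as a triple bond on the left, become bonds of a ring on the right, and N2-N8 is carried over into that ring.

As drawn, from left to right, this step is a 1,3-dipolar cycloaddition of a nitrile imine to an alkyne.

Now let us go through the two partners atom by atom. The nitrile imine is `C[N-:8][N+:2]#[C:6]C(F)(F)F`. Its three reacting atoms run in a chain: C6, then N2, then N8. N8 carries a methyl group and the negative formal charge. N2 sits in the middle, carries the positive formal charge and bears no substituent. C6 is triple-bonded to N2 and bears a trifluoromethyl group.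

The alkyne is `CN(C)C(=O)[C:4]#[CH:1]`. C1 is its terminal carbon and bears one hydrogen. C4 bears a dimethylamide group, joined through the carbonyl carbon, so that carbonyl carbon stands right next to a reacting atom.

Next, see which end meets which. C6, with its trifluoromethyl group, bonds to C4, with its dimethylamide group. N8, with its methyl group, bonds to C1, with its hydrogen. The two carbons that bear the larger groups of atoms as drawn therefore end up as ring neighbours.

The product is `CN(C)C(=O)[c:4]1[c:6](C(F)(F)F)[n:2][n:8](C)[cH:1]1`. Walk round its five-membered ring and you meet C4, C6, N2, N8 and C1, and C1 closes back onto C4. Every group stays on the atom that bore it on the left: the dimethylamide group on C4, the trifluoromethyl group on C6, the methyl group on N8 and the hydrogen on C1, while N2 stays free of substituents.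

At the saddle point, the reacting atoms C6, C4, C1, N8 and N2 form a ring of five atoms.

Energies are electronic, at B3LYP-D3(BJ)/def2-SVP in the gas phase, counted from the complex of the two partners; how far a bond has come means the share made of its change in Wiberg bond order between the path's two ends. 11.9 kcal/mol is the barrier, -106.4 kcal/mol the reaction energy. The saddle point in numbers: C6-C4 2.37 Å (bond order 0.20) and N8-C1 2.36 Å (bond order 0.21). There the two forming bonds have come 16% of their way on the mean; in its class, 149 steps computed alike, the median is 15% and eight of ten lie between 13% and 17%: this step lies at the upper edge of that span. Halved at the median of their reaction energies, -107.9 kcal/mol, these steps show a median of 14% at the saddle points of the more downhill half and of 16% in the other half: in this class the two halves do not part clearly; this step is of the less downhill half. Three classes computed alike, in the order of their median reaction energies, each with that median and with the median of how far the bonds have come at its saddle points: this step's class, 149 steps: -107.9 kcal/mol, 15%; a [2+2] cycloaddition of two ketenes to a cyclobutane-1,3-dione, 68 steps: -27.8 kcal/mol, 39%; a cheletropic loss of sulfur dioxide from a 3-sulfolene to a diene, 408 steps: +1.1 kcal/mol, 54%. At the more reliable ωB97M-V/def2-TZVP the median reaction energy for the cheletropic loss of sulfur dioxide from a 3-sulfolene to a diene would be about +14 kcal/mol in place of +1.1 kcal/mol.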